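I look at what is drawn. The diene is `FC(F)(F)[C:1]([CH:4]=[CH2:6])=[CH2:9]` and the aldehyde is `CC(=O)OC[CH:8]=[O:2]`. The trifluoromethyl group sits on C1, an inner carbon of the diene. C4 is the other inner carbon, and it bears a hydrogen. C6 is joined to C4 and C9 is joined to C1, and both are methylene ends. The acetoxymethyl group sits on the aldehyde carbon C8. O2 is the aldehyde oxygen.

Each end of the diene must find one end of the aldehyde, and I see a fork. One way runs as `FC(F)(F)[C:1]([CH:4]=[CH2:6])=[CH2:9].CC(=O)OC[CH:8]=[O:2]>>CC(=O)OC[C@H:8]1[CH2:6][CH:4]=[C:1](C(F)(F)F)[CH2:9][O:2]1`: C6-C8 forms and C9-O2 forms. I call this para, and it comes as exo para and endo para. The other way runs as `FC(F)(F)[C:1]([CH:4]=[CH2:6])=[CH2:9].CC(=O)OC[CH:8]=[O:2]>>CC(=O)OC[C@H:8]1[CH2:9][C:1](C(F)(F)F)=[CH:4][CH2:6][O:2]1`: C9-C8 forms and C6-O2 forms. I call this meta, and it comes as endo meta and exo meta. In all four, C8-O2, C1-C9 and C4-C6 drop to single bonds and C1-C4 rises to a double bond. The reacting atoms form a ring of six atoms at every transition state. I commit to that reading of the fork.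

Now for what one would expect from these structures. The forecaster reasoned that C8 would be the electrophilic end of the aldehyde. It reasoned that the carbon-carbon bond would run further ahead and leave positive charge on the diene fragment as an allyl cation. The forecaster thought that a C6 attack on C8 would put that charge on C4 and C9, where the trifluoromethyl group on C1 would hurt least. The forecaster thought that a C9 attack on C8 would put charge on C1 itself, directly under that group. It judged that the meta transition states should lie clearly above the para ones. The forecaster argued that an endo acetoxymethyl chain would find attractions over the diene that an exo chain would lose. It expected that endo would lie slightly below exo within each regiochemistry. The forecaster expected that the barriers would rise in the order endo para, exo para, endo meta, exo meta.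

One convention before any energy: unless the sentence names something else, read every energy as electronic energy at ωB97M-V/def2-TZVP on geometries from B3LYP-D3(BJ)/def2-SVP in the gas phase and every barrier as measured from the separated molecules. The blind forecast that the barriers would rise in the order the endo para path, the exo para path, the endo meta path and the exo meta path holds as far as the calculation tells them apart: in rising order of the barrier in electronic energy above the separated molecules at ωB97M-V/def2-TZVP//B3LYP-D3(BJ)/def2-SVP in the gas phase: the endo para path, 21.9 kcal/mol; the endo meta path, 23.0 kcal/mol, and the exo para path, 23.4 kcal/mol, about the same; the exo meta path, 24.9 kcal/mol.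

Now the two endo paths side by side. In the calculation, the endo para path is favoured over the endo meta path, of the paths computed. The computed spacing of that pair is this: the barrier in electronic energy above the separated molecules at ωB97M-V/def2-TZVP//B3LYP-D3(BJ)/def2-SVP in the gas phase of the endo meta path lies 1.1 kcal/mol above that of the endo para path. I set the two exo paths against the same reference. The barrier in electronic energy above the separated molecules at ωB97M-V/def2-TZVP//B3LYP-D3(BJ)/def2-SVP in the gas phase of the exo para path lies 1.5 kcal/mol above that of the endo para path. The barrier in electronic energy above the separated molecules at ωB97M-V/def2-TZVP//B3LYP-D3(BJ)/def2-SVP in the gas phase of the exo meta path lies 3.0 kcal/mol above that of the endo para path.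

Next I go to the saddle points. I need one definition before I read them: by bond order is meant the Wiberg bond order in the IAO basis, by charge the IAO charge, at B3LYP-D3(BJ)/def2-SVP.

I begin with the geometry and read 2.07 Å for C6-C8 and 1.99 Å for C9-O2 at the transition state of the exo para path. The same saddle point carries 0.15 e on C8 and -0.43 e on O2. The transition state of the exo para path is central.

I move on and read 2.05 Å for C9-C8 and 2.01 Å for C6-O2 at the transition state of the endo meta path. Its aldehyde pair carries 0.16 e on C8 and -0.43 e on O2. The transition state of the endo meta path is central.

The third saddle point has 2.07 Å for C6-C8 and 1.98 Å for C9-O2 at the transition state of the endo para path. Its aldehyde pair carries 0.17 e on C8 and -0.43 e on O2. The transition state of the endo para path is central.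

The fourth has 2.10 Å for C9-C8 and 2.03 Å for C6-O2 at the transition state of the exo meta path. Its aldehyde pair carries 0.15 e on C8 and -0.42 e on O2. The transition state of the exo meta path is early.

And the reaction energies? In rising order of the reaction energy in electronic energy between the separate, relaxed molecules of the two sides at ωB97M-V/def2-TZVP//B3LYP-D3(BJ)/def2-SVP in the gas phase: the endo meta path, -31.6 kcal/mol, and the exo meta path, -31.6 kcal/mol, about the same; the endo para path, -30.1 kcal/mol, and the exo para path, -30.1 kcal/mol, about the same.

Does the reaction energy go along with the barrier across the four paths?

Among the four paths, in every pair that differs in both, the lower barrier in electronic energy above the separated molecules at ωB97M-V/def2-TZVP//B3LYP-D3(BJ)/def2-SVP in the gas phase goes with the higher reaction energy between the separate, relaxed molecules of the two sides; in two further pairs the barrier differs though the reaction energy does not.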